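On seeing the two structures, the forecaster thought of a cycloaddition in which both new bonds would arise in one event and close an isoxazoline ring. The drawn reaction is `CC(C)[C:4]#[N+:9][O-:3].O=C[C:6](Cl)=[CH2:1]>>CC(C)[C:4]1=[N:9][O:3][C@:6](Cl)(C=O)[CH2:1]1`. C4-C1 forms and O3-C6 forms, and the product ring as drawn has five members.

Which molecule brings which atoms? Partner A is `CC(C)[C:4]#[N+:9][O-:3]`, which bears O3, C4 and N9, and partner B is `[CH2:1]=[C:6](Cl)C=O`, which bears C1 and C6.

What would the two distances look like at the saddle point? The forecaster reasoned that C1 is an unsubstituted methylene end which the nitrile carbon could approach closely. It reasoned that C6 carries both a chlorine and a formyl group, so the oxygen end would stay at a greater distance there. The carbon-carbon contact was therefore expected to be the tighter of the two, and the oxygen-carbon contact was expected to be stretched beyond it.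

How high would the climb be? The forecaster argued that nitrile oxides should add to an alkene bearing a formyl group over a small intrinsic barrier, and it thought that the geminal substitution at C6 would add something to that. The forecaster pictured the formyl group as conjugated with the alkene, which should help the interaction with the dipole. It thought that the isopropyl group on C4 would matter hardly at all.

Where on the way from reactants to product would the saddle point lie? The forecaster expected both forming bonds to be still long there, and it expected the ring to be unclosed, so that the transition state would be early.

Now the calculated geometry. The reacting atoms form a ring of five atoms at the saddle point, and the vibration that carries the system over it has a single imaginary frequency of 382i cm-1. The optimised structure has C4-C1 measuring 2.11 Å at the transition state, against C4-C1 measuring 1.51 Å at the product end of the path. On this carbon-carbon distance, the blind forecast of 2.15 Å for C4-C1 at the transition state was 0.04 Å too long, which counts as a hit.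

The other contact comes next. The same structure shows O3-C6 measuring 2.48 Å, and the ring bond ends as O3-C6 measuring 1.40 Å at the product end of the path. The blind forecast of 2.45 Å for O3-C6 at the transition state was 0.03 Å too short, which counts as a hit.

What does the motion across the saddle point consist of? In the calculation, C4-C1 makes up 76% of the stretching of the two forming bonds in the imaginary mode, and O3-C6 makes up 24% of the stretching of the two forming bonds in the imaginary mode.

How high is the barrier? A convention is needed here: what follows is electronic energy at ωB97M-V/def2-TZVP on geometries from B3LYP-D3(BJ)/def2-SVP in the gas phase wherever nothing else is named, with each barrier counted from the complex of the two partners. The calculation also finds a barrier in electronic energy above the separated molecules at B3LYP-D3(BJ)/def2-SVP in the gas phase that comes to 3.7 kcal/mol. That number can be taken apart: the 15.1 kcal/mol of electronic energy to distort partner A, the 4.3 kcal/mol of electronic energy to distort partner B and the electronic interaction energy of -15.7 kcal/mol between them add up to the barrier of 3.7 kcal/mol in electronic energy above the separated molecules at B3LYP-D3(BJ)/def2-SVP in the gas phase. Of the two costs of bending, the electronic distortion energy of partner A at B3LYP-D3(BJ)/def2-SVP in the gas phase, 15.1 kcal/mol, is larger than that of partner B, 4.3 kcal/mol. The climb itself comes out as a barrier in electronic energy above the complex of the two partners at ωB97M-V/def2-TZVP//B3LYP-D3(BJ)/def2-SVP in the gas phase that comes to 15.8 kcal/mol. For this quantity, the blind forecast of 12.5 kcal/mol for the barrier in electronic energy above the complex of the two partners at ωB97M-V/def2-TZVP//B3LYP-D3(BJ)/def2-SVP in the gas phase was 3.3 kcal/mol too low. Beyond the saddle point the ring closes with a reaction energy of -44.4 kcal/mol in electronic energy between the minima at the two ends of the path at ωB97M-V/def2-TZVP//B3LYP-D3(BJ)/def2-SVP in the gas phase.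

How far have the bonds come at the top? One definition is due: charges are IAO charges and bond orders are Wiberg bond orders in the IAO basis, at B3LYP-D3(BJ)/def2-SVP. By that count, C4-C1 has covered 35% of the way to its product bond order at the transition state, and O3-C6 has covered 15% of the way to its product bond order. The bonds already present have a bond order of 2.09 for C4-N9, a bond order of 1.55 for C1-C6 and a bond order of 1.43 for N9-O3. On average the two forming bonds stand at 25% of their change in bond order. Regarding the position of the saddle point along the path, the blind forecast that the transition state would be early holds: this is an early transition state.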